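The reaction as drawn is `COC(=O)[C:5](/[CH:3]=[CH:6]/C(OC)OC)=[N+:4]=[N-:7]>>COC(=O)[C:5]1=[CH:3][C@@H:6](C(OC)OC)[N:7]=[N:4]1`. One new bond has to be made: C6-N7 forms between the terminal nitrogen N7 of the diazo group and the alkene carbon C6. Nothing in the drawing has to be broken entirely. C6-C3 and N4-C5, double bonds in the reactant, drop to single bonds, and C3-C5, a single bond in the reactant, rises to a double bond. N4-N7 is drawn as a double bond in both structures. In the reactant the atoms N7, N4, C5, C3 and C6 form an open chain with N7 and C6 at its two ends, so the new bond closes a ring. The drawn product holds a five-membered ring of three carbon atoms and two nitrogen atoms. N4 carries a formal positive charge and N7 a formal negative charge in the reactant, and the drawn product has no formal charges. In the drawn product C6 is a stereocentre. The ester group on C5 and the dimethoxymethyl group on C6 appear in both structures, and neither group has a bond on the list of changes.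

As drawn, from left to right, this step is a 1,5-electrocyclisation of a vinyldiazo compound to a 3H-pyrazole.

What is open can be put as questions. How many stages does the path have? Where on the path does the transition state lie, and how high is it? How far along the stretch is the new bond midway?

What follows is electronic energy at B3LYP-D3(BJ)/def2-SVP in the gas phase wherever nothing else is named, with each barrier counted from the minimum at the reactant end of the path. Charges are IAO charges and bond orders are Wiberg bond orders in the IAO basis.

Now the path itself, read from the reactant end. On the number of stages, the path runs in one stage. The next thing to place is the saddle point. The transition state comes at 45% of the stretch of the path in which the bonds change, and judged by how far the bond changes have come, the transition state is central. The saddle point defines a barrier of 28.8 kcal/mol in electronic energy above the minimum at the reactant end of the path at B3LYP-D3(BJ)/def2-SVP in the gas phase. Beside it the calculation gives a barrier of 29.1 kcal/mol in electronic energy above the minimum at the reactant end of the path at ωB97M-V/def2-TZVP//B3LYP-D3(BJ)/def2-SVP in the gas phase.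

The change in the molecule can be followed through one distance, that between C6 and N7, with the bond order that goes with it. Here is that distance close to the saddle point: at 50% of the stretch of the path in which the bonds change the electronic energy at B3LYP-D3(BJ)/def2-SVP in the gas phase is 28.6 kcal/mol above the minimum at the reactant end of the path, with C6-N7 at 2.11 Å (bond order 0.51). For the new bond itself, C6-N7 is half changed at 51% of the stretch of the path in which the bonds change. Next in view is the same new bond, at a point where the five atoms of the chain are seen once more: at 96% of the stretch of the path in which the bonds change the electronic energy at B3LYP-D3(BJ)/def2-SVP in the gas phase is 14.6 kcal/mol above the minimum at the reactant end of the path, with C6-N7 at 1.61 Å (bond order 0.92). At 96% of that stretch the path is not yet at its end: the energy there lies 14.9 kcal/mol above the minimum at the product end of the path. The step has a -0.3 kcal/mol reaction energy in electronic energy between the minima at the two ends of the path at B3LYP-D3(BJ)/def2-SVP in the gas phase. For steps of this kind the more reliable ωB97M-V/def2-TZVP puts the reaction energy about 7 kcal/mol lower than B3LYP-D3(BJ)/def2-SVP does, which would make it about -7 kcal/mol for this step.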